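The step under discussion is `COC(OC)/[C:2]([CH-:7][N+:6]#[C:5]C)=[N:3]\C>>COC(OC)[c:2]1[cH:7][n:6][c:5](C)[n:3]1C`. On the left, C5 carries a methyl group and is drawn with a triple bond to N6, which bears the formal positive charge. N6 is joined to C7, a carbon with one hydrogen and the formal negative charge. C7 is joined to C2, which carries a dimethoxymethyl group and is drawn with a double bond to N3, and N3 in turn carries a methyl group. The two ends of this chain, C5 and N3, are the atoms that must meet: C5-N3 is the one bond that forms as drawn. The step drawn here, read from left to right, is a ring closure of a C-imidoyl nitrile ylide to an imidazole. The product as drawn, `COC(OC)[c:2]1[cH:7][n:6][c:5](C)[n:3]1C`, has a five-membered ring and no formal charges. In that drawing C2-N3 drops to a single bond, C7-C2 rises to a double bond, and C5-N6 stands as a double bond.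

The saddle point and the minima on both sides were optimised at B3LYP-D3(BJ)/def2-SVP in the gas phase; B3LYP/def2-SVP and B3LYP-D3(BJ)/6-31G(d) enter as single points on those geometries. How far does the barrier differ from one level to the next? How high does the saddle point stand at each of them? The level is B3LYP-D3(BJ)/def2-SVP in the gas phase and the energies are given in electronic energy, unless something else is named; a barrier is counted from the reactant at its lowest located minimum.

The first comparison keeps the basis set and changes the functional. In electronic energy in the gas phase, the change from B3LYP-D3(BJ)/def2-SVP to B3LYP/def2-SVP//B3LYP-D3(BJ)/def2-SVP moves the barrier, counted from the reactant at its lowest located minimum, by 0.9 kcal/mol, which counts as about the same. The second comparison keeps the functional and changes the basis set. In electronic energy in the gas phase, the change from B3LYP-D3(BJ)/def2-SVP to B3LYP-D3(BJ)/6-31G(d)//B3LYP-D3(BJ)/def2-SVP moves the barrier, counted from the reactant at its lowest located minimum, by 0.1 kcal/mol, which counts as about the same.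

Now the barriers themselves, in the same order of levels. The barrier in electronic energy above the reactant at its lowest located minimum in the gas phase, always with the saddle point and the minima on both sides as optimised at B3LYP-D3(BJ)/def2-SVP, comes to 1.4 kcal/mol at B3LYP-D3(BJ)/def2-SVP, 2.3 kcal/mol at B3LYP/def2-SVP and 1.3 kcal/mol at B3LYP-D3(BJ)/6-31G(d).

There remains the energy of the whole step, from the open chain of the left side to the ring of the right side. For the level of the geometry, the calculation finds a -63.4 kcal/mol reaction energy in electronic energy between the separate, relaxed molecules of the two sides at B3LYP-D3(BJ)/def2-SVP in the gas phase. Next in the order comes a -62.4 kcal/mol reaction energy in electronic energy between the separate, relaxed molecules of the two sides at B3LYP/def2-SVP//B3LYP-D3(BJ)/def2-SVP in the gas phase. The remaining level gives a -63.6 kcal/mol reaction energy in electronic energy between the separate, relaxed molecules of the two sides at B3LYP-D3(BJ)/6-31G(d)//B3LYP-D3(BJ)/def2-SVP in the gas phase.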